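Read the groups at the reacting atoms off this drawing: `C[C:9]1=[CH:4][CH2:8][C:6](C(=O)C(F)(F)F)=[CH:7][CH2:11]1>>C[c:9]1[cH:4][cH:8][c:6](C(=O)C(F)(F)F)[cH:7][cH:11]1.[H][H]`. The step drawn here, read from left to right, is a loss of dihydrogen from a cyclohexa-1,4-diene to an arene. Which atoms react? C8 and C11 react, the two methylene carbons of the six-membered ring. What sits next to them? C8 has C6 on one side, and C6 carries the trifluoroacetyl group; its other neighbour is C4, which bears one hydrogen. C11 has C9 on one side, and C9 carries the methyl group; its other neighbour is C7, also with one hydrogen. You find C4-C9 and C7-C6 drawn as the two double bonds of the diene, and C8-C4, C8-C6, C9-C11 and C11-C7 drawn as single bonds. What breaks? H8-C8 breaks and C11-H11 breaks, which takes one hydrogen from each methylene carbon. What forms? H8-H11 forms, and this new bond is the dihydrogen molecule on the right. Beside it stands the arene, with all six ring bonds drawn alike and one hydrogen on each of C8 and C11. Each barrier stands above the reactant at its lowest located minimum; every barrier here is an electronic energy at B3LYP-D3(BJ)/def2-SVP; every structure stays as optimised in the gas phase; a solvent model changes the energy alone. This step has a barrier of 46.4 kcal/mol in the gas phase and one of 46.3 kcal/mol in a conductor-like polarizable continuum model of acetonitrile: the change of medium shifts the barrier by -0.1 kcal/mol. Across the 117 steps counted in this class, the shift of the barrier has -0.3 kcal/mol as its median and -0.5 kcal/mol to -0.1 kcal/mol as the span of eight in ten; this step belongs to those counted and lies at the upper edge of that span. Turning to a further step of this class, take 0.3 kcal/mol off the value in the gas phase, and the result estimates that step's barrier in the conductor-like model of acetonitrile, the margin being 0.2 kcal/mol, the farthest that the span runs from its median; the margin speaks of the shift alone and leaves open whether the continuum model is right; with 0.2 kcal/mol of margin on 0.3 kcal/mol, eight cases of ten share the sign of the shift, while its size runs from -0.5 kcal/mol to -0.1 kcal/mol. With this step's own numbers the rule reads 46.4 kcal/mol less 0.3 kcal/mol, or 46.1 kcal/mol, and the calculation in the conductor-like model of acetonitrile has 46.3 kcal/mol; the two lie 0.2 kcal/mol apart, inside the margin; had nothing been taken off, only 0.1 kcal/mol would lie between the two: this step is served better without the rule.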